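The forecaster could see the drawn structures, the list of bonds that change, and the method that was to be applied. No energy, no distance and no bond order of the calculation was on view.

The reactant is `[H]/N=[C:4](/N[NH:6][CH:9]=O)[CH:8]=C`. It holds one chain in which C4 carries the vinyl carbon C8 and, by a nitrogen between them, is tied to N6, which in turn carries the formyl carbon C9. The products are `C=[CH:8][CH:9]=O` and `N=[C:4]1N[NH:6]1`. Between the two drawings four bonds change. C9-C8 forms and N6-C4 forms. C4-C8 breaks and N6-C9 breaks. The four reacting atoms make a ring of four at the saddle point.

The forecaster reasoned that a thermal four-centre exchange of partners is unfavourable in its orbitals and would demand a badly distorted geometry. It reasoned that C4-C8 should be a strong bond between trigonal carbons, and that the vinyl group would give the migrating carbon scant help. It thought that the carbonyl at C9 could take up some charge while N6 departs, and that this would ease matters only slightly. The forecaster argued that closing a small ring at N6 would push up both the product pair and the saddle point. From all this a very high barrier was expected. The forecaster judged that the products should lie above the open chain, so it expected a late, product-like transition state. The forming bonds were expected to be already fairly short there, with N6-C4 guessed somewhat shorter than C9-C8.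

Now the geometry of the saddle point. The calculation gives 1.79 Å for C9-C8 and 1.50 Å for N6-C4 and 1.86 Å for C4-C8 and 1.61 Å for N6-C9 at the transition state. On what the next numbers mean: charges are IAO charges and bond orders are Wiberg bond orders in the IAO basis, at B3LYP-D3(BJ)/def2-SVP on the data set's geometries. The calculation gives a C9-C8 bond order of 0.59 at the transition state and an N6-C4 bond order of 0.74. For the two breaking bonds it gives a C4-C8 bond order of 0.48 and an N6-C9 bond order of 0.68. On how far the ring closure has come: N6-C4 has made 74% of its change in bond order, and at the transition state, N6-C4 is further along than C9-C8. Over the whole set, on average the four forming and breaking bonds stand at 57% of their change in bond order at the transition state. The calculation also gives a synchronicity of 0.90 at the transition state.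

The next question is how high the saddle point stands. On the convention: barriers are counted from the reactant as the data set optimised it on its own; unless something else is named they are given in electronic energy, in the gas phase, at B3LYP-D3/TZVP. The energies are the RGD1 data set's own, at B3LYP-D3/TZVP; the set assigned the saddle point to this reaction with a trained classifier and reports no path followed from it at a DFT level; bond orders and charges are ours, at B3LYP-D3(BJ)/def2-SVP on the data set's geometries. The calculation gives a barrier of 118.1 kcal/mol in electronic energy at B3LYP-D3/TZVP in the gas phase (above the reactant as the data set optimised it on its own). For the two sides it gives a reaction energy of 60.1 kcal/mol in electronic energy at B3LYP-D3/TZVP in the gas phase (between the molecules of the two sides, each as the data set optimised it on its own). For the back reaction it gives a reverse barrier of 58.0 kcal/mol in electronic energy at B3LYP-D3/TZVP in the gas phase (above the separate products, each as the data set optimised it on its own).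

That leaves the verdicts, item by item. On the height: the blind forecast of 70.0 kcal/mol for the barrier in electronic energy at B3LYP-D3/TZVP in the gas phase (above the reactant as the data set optimised it on its own) came out 48.1 kcal/mol too low. On the carbon-carbon bond that forms: the blind forecast of 2.05 Å for C9-C8 at the transition state came out 0.26 Å too long. On the ring-closing bond: the forecast of 1.90 Å for N6-C4 came out 0.40 Å too long. On the look of the saddle point: the blind forecast that the transition state would be late does not hold: the saddle point is central.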